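The bonds to make and break in `O=[c:6]1[o:3][n:5][c:2](-[c:1]2ccc(-c3ccccc3)s2)[o:4]1>>O=[C:6]=[O:3].c1ccc(-c2cc[c:1]([N:5]=[C:2]=[O:4])s2)cc1` are four: C1-N5 forms, and C1-C2, N5-O3 and C6-O4 break. I start with the compound in the bottle, `O=[c:6]1[o:3][n:5][c:2](-[c:1]2ccc(-c3ccccc3)s2)[o:4]1`. It is a dioxazolone, a five-membered ring of C2, N5, O3, C6 and O4, with a carbonyl oxygen on C6. C2 carries a thiophene ring through C1, and a phenyl group stands on the other carbon next to the sulfur of that thiophene ring.

I read the five-membered ring as two units. One is O3, C6 and the carbonyl oxygen. The other is N5, C2 and O4. The units are joined through N5-O3 and C6-O4, and both of these break. The first unit comes away as carbon dioxide, `O=[C:6]=[O:3]`, and O3-C6 rises to a double bond on the way. N5 has then lost its partner on one side, and C1 fills that place: C1-C2 breaks and C1-N5 forms, so the thiophene carbon ends up bound to nitrogen and no longer to carbon. The organic product is the isocyanate `[O:4]=[C:2]=[N:5][c:1]1ccc(-c2ccccc2)s1`. C2-O4 rises to a double bond there, and N5 keeps the double bond to C2 that it has in the ring. The thiophene ring stays a thiophene ring, and the phenyl group takes no part in the bond changes. One molecule goes in, two come out, and no reagent is needed for any of this. All of these changes belong to the same step. How high is that step?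

Energies are electronic, at B3LYP-D3(BJ)/def2-SVP; the barrier is counted from the minimum at the reactant end of the path; each number in a solvent rests on single points at the gas-phase geometries and is set against the gas phase; 0.5 kcal/mol or less counts as about the same. For this step the calculation finds a barrier of 39.6 kcal/mol in the gas phase. In the conductor-like model acetonitrile lowers the barrier by 1.1 kcal/mol and toluene lowers it by 0.5 kcal/mol: the second counts as about the same as in the gas phase. In SMD acetonitrile lowers the barrier by 1.2 kcal/mol and toluene lowers it by 0.6 kcal/mol. For each solvent the two continuum models, the conductor-like one and SMD, give barriers within 0.5 kcal/mol of each other. O3 and C6 leave with the carbonyl oxygen as carbon dioxide, and N5, C2 and O4 stay on C1 as the isocyanate group. By charge is meant the IAO charge. The labelled atoms are, as drawn, C1 of the thiophene ring and C2, N5, O3, C6 and O4 of the dioxazolone ring: C1-N5 forms, C1-C2, N5-O3 and C6-O4 break, and C2-O4 and O3-C6 each rise to a double bond. The labelled atoms bear 0.33 e more charge, whatever its sign, at the transition state than at the reactant end of the path. Of every 100 steps computed alike whose labelled atoms bear over 0.10 e more charge, signs aside, at the transition state, acetonitrile in the conductor-like model lowers the barrier in 62, leaves it about the same in 21 and raises it in 17: this step is one of the 62 with the lower barrier; in SMD acetonitrile lowers this step's barrier.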